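`c1ccc([N+:1](=[CH2:7])[O-:2])cc1.CO[C:8]#[CH:4]`

A phenyl ring sits on N1 and a methoxy group sits on C8 in the reaction `c1ccc([N+:1](=[CH2:7])[O-:2])cc1.CO[C:8]#[CH:4]>>CO[C:8]1=[CH:4][CH2:7][N:1](c2ccccc2)[O:2]1`. The step drawn here, read from left to right, is a 1,3-dipolar cycloaddition of a nitrone to an alkyne.

The nitrone presents a chain of three heavy atoms: C7, N1 and O2. C7 is a methylene end, with two hydrogens and no other substituent, joined to N1 by a double bond. N1 bears the phenyl ring and a formal positive charge, and it is joined to O2 by a single bond. O2 has N1 as its only bonding partner and carries a formal negative charge. The alkyne offers two reacting carbons, C4 and C8, joined by a triple bond. C4 is the end of the alkyne and bears one hydrogen. C8 bears the methoxy group, attached through that group's oxygen atom.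

As drawn, the methylene carbon C7 pairs with the hydrogen-bearing carbon C4, and O2 pairs with the methoxy-bearing carbon C8. Two bonds form: C7-C4 is a new carbon-carbon bond and O2-C8 is a new carbon-oxygen bond. C7-N1 drops to a single bond. C4-C8, a triple bond in the alkyne, drops to a double bond. At the transition state the reacting atoms N1, O2, C8, C4 and C7 form a ring of five atoms.

The product contains a new five-membered ring, and the formal charges on N1 and O2 are gone. In this ring N1 keeps the phenyl ring, C7 is a methylene group between N1 and C4, C4 bears C7 and its one hydrogen, and C8 bears O2 and the methoxy group.

In this class two molecules meet at the saddle point; level, geometries and harmonic frequencies: B3LYP-D3(BJ)/def2-SVP; ideal gases, 298.15 K, 1 atm each; barriers count from the separated molecules. A Gibbs free energy of activation adds to the electronic barrier the changes in zero-point energy, thermal enthalpy and, times minus the temperature, entropy. This reaction's barrier: 2.8 kcal/mol in electronic energy, 15.7 kcal/mol in free energy; the correction is +12.9 kcal/mol. Two molecules become one unit at the saddle point, so free motion turns into vibration: the entropy term alone comes to +12.3 kcal/mol. In the 201 reactions counted for this class the median correction is +13.1 kcal/mol, four in five from +12.0 kcal/mol to +14.2 kcal/mol; here it lies inside that range. What to try on a further reaction of the class: add 13.1 kcal/mol, allow a margin of 1.1 kcal/mol; at least four cases in five stayed inside that. Here: 2.8 kcal/mol plus 13.1 kcal/mol makes 15.9 kcal/mol, against 15.7 kcal/mol computed: 0.2 kcal/mol apart, inside the margin.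

How often such an estimate holds was counted on some computed cases of the class; for further cases it may hold less often.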